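Let us look at what is on the board before we draw anything new. We have the nitrone `C1CC1[N+:8](=[CH2:2])[O-:6]` and the terminal alkyne `CC[C:7]#[CH:9]`. On the nitrone, C2 is a plain methylene end, N8 carries the cyclopropyl group and the formal positive charge, and O6 carries the formal negative charge. On the alkyne, C9 is the terminal carbon with its hydrogen, and C7 carries the ethyl group.

The two ends of the nitrone, C2 and O6, have to meet the two ends of the triple bond, C7 and C9, and there are two ways to pair them. One pairing is `C1CC1[N+:8](=[CH2:2])[O-:6].CC[C:7]#[CH:9]>>CC[C:7]1=[CH:9][O:6][N:8](C2CC2)[CH2:2]1`, where C2-C7 forms and O6-C9 forms, giving `CCC1=CON(C2CC2)C1`; we call this the substituted carbon at carbon path. The other pairing is `C1CC1[N+:8](=[CH2:2])[O-:6].CC[C:7]#[CH:9]>>CC[C:7]1=[CH:9][CH2:2][N:8](C2CC2)[O:6]1`, where C2-C9 forms and O6-C7 forms, giving `CC[C:7]1=[CH:9][CH2:2][N:8](C2CC2)[O:6]1`; we call this the substituted carbon at oxygen path. In both paths C2-N8 drops to a single bond, and the triple bond between C7 and C9 ends up a double bond. On each path the reacting atoms form a ring of five atoms at the transition state.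

What should we look for from the structures alone? The forecaster reasoned that the ethyl group on C7 would push electron density toward C9. It thought that the nitrone would have the larger lobe of its accepting orbital on C2, and that the alkyne would have the larger lobe of its donating orbital on C9. On that pairing, C2 should bond to C9 and the oxygen should land on the ethyl-bearing carbon. The reverse pairing would set the lobes against each other and would bring the ethyl chain next to the forming carbon-carbon bond. The forecaster expected that the substituted carbon at oxygen path would have the lower barrier. The forecaster guessed a size for the gap as well.

Unless something else is named, an energy here is an electronic energy at ωB97M-V/def2-TZVP on geometries from B3LYP-D3(BJ)/def2-SVP in the gas phase and a barrier is counted from the separated molecules. On the order of the two barriers, the blind forecast that the substituted carbon at oxygen path would have the lower barrier holds: the barrier in electronic energy above the separated molecules at ωB97M-V/def2-TZVP//B3LYP-D3(BJ)/def2-SVP in the gas phase on the substituted carbon at carbon path, 16.0 kcal/mol, is higher than that on the substituted carbon at oxygen path, 13.4 kcal/mol. The blind forecast of 2.0 kcal/mol for the gap by which the substituted carbon at oxygen path would lie below the other, both barriers taken in electronic energy above the separated molecules at ωB97M-V/def2-TZVP//B3LYP-D3(BJ)/def2-SVP in the gas phase, came out 0.6 kcal/mol too small, which counts as a hit.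

Now we walk each path to its transition state. Bond orders are Wiberg bond orders in the IAO basis, at B3LYP-D3(BJ)/def2-SVP. C2-C7 stands at 37% of its change in bond order at the transition state of the substituted carbon at carbon path, and O6-C9 stands at 29% of its change in bond order. Now the other pairing. C2-C9 stands at 37% of its change in bond order at the transition state of the substituted carbon at oxygen path, and O6-C7 stands at 26% of its change in bond order. Where does that place each saddle point along its path? The transition state is early in both paths. Set side by side, the two paths are about the same in the mean share of their change in bond order that the two forming bonds have made and the synchronicity, all at the transition state.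

With both barriers on the board, we can set the two paths against each other. The substituted carbon at oxygen path is favoured over the substituted carbon at carbon path, of the paths computed, and the barrier in electronic energy above the separated molecules at ωB97M-V/def2-TZVP//B3LYP-D3(BJ)/def2-SVP in the gas phase of the substituted carbon at oxygen path lies 2.6 kcal/mol below that of the substituted carbon at carbon path.

Now the product side of each path, where the five-membered rings stand. The reaction energy in electronic energy between the separate, relaxed molecules of the two sides at ωB97M-V/def2-TZVP//B3LYP-D3(BJ)/def2-SVP in the gas phase on the substituted carbon at oxygen path, -52.5 kcal/mol, is lower than that on the substituted carbon at carbon path, -48.9 kcal/mol. Back at the transition states, the barrier in electronic energy above the separated molecules at B3LYP-D3(BJ)/def2-SVP in the gas phase on the substituted carbon at oxygen path, 8.7 kcal/mol, is lower than that on the substituted carbon at carbon path, 11.1 kcal/mol.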